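`COC(OC)[C@H:7]1[C:1](=O)[CH:4]=[C:5]1c1ccccc1>>COC(OC)/[CH:7]=[C:5](/c1ccccc1)[CH:4]=[C:1]=O`

`O=[C:1]1[CH:4]=[C:5](c2ccccc2)[C@@H:7]1C(F)(F)F>>O=[C:1]=[CH:4]/[C:5](c1ccccc1)=[CH:7]\C(F)(F)F`

Read from left to right, both reactions drawn here are of one class: each is an electrocyclic ring opening of a cyclobutenone to a vinylketene.

One group is swapped between these two molecules, and it stands on C7: the dimethoxymethyl member carries there a carbon with two methoxy groups and a hydrogen, the trifluoromethyl member a carbon with three fluorines. The rest of the two reactants is drawn alike. Each is a four-membered ring of C1, C4, C5 and C7. C1 is the carbonyl carbon, with its oxygen outside the ring. C4 bears a hydrogen and is double-bonded to C5, and C5 bears a phenyl ring. C7 is the one saturated carbon of the ring, joined to C1 and C5, and it holds a hydrogen beside the swapped group.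

In both reactions one ring bond breaks, C1-C7, and no bond forms between atoms that were unconnected. In the drawing, C1-C4 rises to a double bond, C5-C7 rises to a double bond, and C4-C5 drops to a single bond. The swapped group is attached directly to C7, an atom that loses a bond. The products are open-chain vinylketenes: C1 holds double bonds to its oxygen and to C4, and the chain runs on through C5 to C7, with the phenyl ring and the swapped group still on their original carbons.

The kind of energy and the medium stay the same throughout: electronic energy, in the gas phase; the energies at both levels rest on the geometries optimised at B3LYP-D3(BJ)/def2-SVP; two barriers that lie 1.0 kcal/mol or less apart count as too close to call; either member's barrier starts from the reactant at its lowest located minimum.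

At M06-2X/def2-TZVP one finds a barrier of 29.4 kcal/mol for the dimethoxymethyl member and of 26.7 kcal/mol for the trifluoromethyl member, a gap of 2.7 kcal/mol with the trifluoromethyl member as the lower.

The dimethoxymethyl member's barrier stands at 30.5 kcal/mol and the trifluoromethyl member's at 27.1 kcal/mol at ωB97M-V/def2-TZVP: the two lie 3.4 kcal/mol apart, and the trifluoromethyl member has the lower barrier.

The change from M06-2X/def2-TZVP to ωB97M-V/def2-TZVP moves the dimethoxymethyl member's barrier by +1.1 kcal/mol and the trifluoromethyl member's by +0.4 kcal/mol; the gap, the trifluoromethyl member's barrier less the dimethoxymethyl member's, goes from -2.7 kcal/mol to -3.4 kcal/mol: a move of 0.7 kcal/mol.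

Among 350 counted pairs that 307 reactions of the class form, the same change of level moves a barrier by 0.8 kcal/mol in the median and a pair's gap by 0.2 kcal/mol, sizes without sign; eight of ten gaps move by 0.4 kcal/mol or less; the order that is called at M06-2X/def2-TZVP, in 223 pairs, stands at ωB97M-V/def2-TZVP in 205, is turned round in none and is too close to call in 18; the count holds this pair too.

Should a further pair of this class come up, the estimate of the gap at ωB97M-V/def2-TZVP is the gap at M06-2X/def2-TZVP, to within 0.4 kcal/mol in eight cases of ten; a single barrier is another matter: its median move, 0.8 kcal/mol, is at least twice the gap's, 0.2 kcal/mol; none of these numbers says how accurate either level is.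

With 0.7 kcal/mol, the move of this pair's gap lies beyond the 0.4 kcal/mol that eight of ten keep; the trifluoromethyl member has the lower barrier at M06-2X/def2-TZVP and at ωB97M-V/def2-TZVP alike: the order holds.

How often such an estimate holds was counted on some computed cases of the class; for further cases it may hold less often.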